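We start from what is drawn: `C/[N+:9]([CH2-:1])=[CH:5]/c1ccc(F)cc1.C[C:4]#[C:3]Br>>C[N:9]1[CH2:1][C:4](C)=[C:3](Br)[C@H:5]1c1ccc(F)cc1`. On the left, N9 carries a methyl group and a formal positive charge, C1 is a bare methylene end with a formal negative charge, and C5 carries one hydrogen and a fluorophenyl ring. In the other partner, C4 carries a methyl group and C3 a bromine. As drawn, from left to right, this step is a 1,3-dipolar cycloaddition of an azomethine ylide to an alkyne. Two bonds form, C1-C4 and C5-C3, and C5-N9 drops to a single bond. The product ring has five atoms: N9, C1, C4, C3 and C5.

How high should the climb be? The forecaster reasoned that the ylide had nothing electron-withdrawing on either end. It expected such a ylide to lie high in energy and to have a small frontier gap. The forecaster thought the bromine should lower the empty orbital of the alkyne slightly. The forecaster pictured an early saddle point and expected these features to keep the barrier down. For the other end of the step, the forecaster reasoned that two carbon-carbon sigma bonds would replace one pi bond of the alkyne and the weak pi system of the ylide. It expected the step to run strongly downhill.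

Now we need numbers, and first we agree on terms: unless something else is named, an energy here is an electronic energy at ωB97M-V/def2-TZVP on geometries from B3LYP-D3(BJ)/def2-SVP in the gas phase and a barrier is counted from the separated molecules. On those terms we write a barrier of 2.3 kcal/mol above the separated molecules, in electronic energy at ωB97M-V/def2-TZVP//B3LYP-D3(BJ)/def2-SVP in the gas phase. The blind forecast of 8.0 kcal/mol for the barrier in electronic energy above the separated molecules at ωB97M-V/def2-TZVP//B3LYP-D3(BJ)/def2-SVP in the gas phase proved 5.7 kcal/mol too high.

That is the bare electronic energy, and we can go on from it. Next on the board comes a barrier of 3.5 kcal/mol above the separated molecules, in electronic energy with zero-point energy at ωB97M-V/def2-TZVP//B3LYP-D3(BJ)/def2-SVP in the gas phase. The enthalpy of activation is the heat content of the saddle point minus that of the starting molecules, with vibrational and thermal energy counted in. For this quantity we write a barrier of 3.1 kcal/mol above the separated molecules, in enthalpy at ωB97M-V/def2-TZVP//B3LYP-D3(BJ)/def2-SVP in the gas phase. The free energy brings a barrier of 15.2 kcal/mol above the separated molecules, in free energy (harmonic, 1 atm) at ωB97M-V/def2-TZVP//B3LYP-D3(BJ)/def2-SVP in the gas phase. The Grimme treatment of the low modes gives a barrier of 16.1 kcal/mol above the separated molecules, in free energy (low modes after Grimme, 1 atm) at ωB97M-V/def2-TZVP//B3LYP-D3(BJ)/def2-SVP in the gas phase. Then we change the standard state. With the Grimme treatment we have a barrier of 14.2 kcal/mol above the separated molecules, in free energy (low modes after Grimme, 1 M) at ωB97M-V/def2-TZVP//B3LYP-D3(BJ)/def2-SVP in the gas phase. With the harmonic treatment we have a barrier of 13.3 kcal/mol above the separated molecules, in free energy (harmonic, 1 M) at ωB97M-V/def2-TZVP//B3LYP-D3(BJ)/def2-SVP in the gas phase.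

Now the starting point. The two partners can also sit together as a complex, and the count can begin there. From that complex we write a barrier of 8.6 kcal/mol above the complex of the two partners, in electronic energy at ωB97M-V/def2-TZVP//B3LYP-D3(BJ)/def2-SVP in the gas phase. The same start in free energy carries a barrier of 11.6 kcal/mol above the complex of the two partners, in free energy (harmonic, 1 M) at ωB97M-V/def2-TZVP//B3LYP-D3(BJ)/def2-SVP in the gas phase. The distance between the two zeros is a question of its own. Counted from the complex of the two partners the barrier in electronic energy at B3LYP-D3(BJ)/def2-SVP in the gas phase is 7.6 kcal/mol higher than counted from the separated molecules. The depth of the complex is no sharp number here: in a double-zeta basis close partners borrow each other's basis functions, and that lowers both the complex and the transition state by a few kcal/mol against the separated molecules.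

We turn to where the step leads. As for the energy of the whole reaction, the blind forecast of -62.0 kcal/mol for the reaction energy in electronic energy between the separate, relaxed molecules of the two sides at ωB97M-V/def2-TZVP//B3LYP-D3(BJ)/def2-SVP in the gas phase proved 30.9 kcal/mol too high. The step has a reaction energy that comes to -92.9 kcal/mol between the separate, relaxed molecules of the two sides, in electronic energy at ωB97M-V/def2-TZVP//B3LYP-D3(BJ)/def2-SVP in the gas phase. The path has a reaction energy that comes to -86.6 kcal/mol between the minima at the two ends of the path, in electronic energy at ωB97M-V/def2-TZVP//B3LYP-D3(BJ)/def2-SVP in the gas phase. The path also shows a reaction energy that comes to -80.3 kcal/mol between the minima at the two ends of the path, in electronic energy at B3LYP-D3(BJ)/def2-SVP in the gas phase.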